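Which groups sit on the reacting atoms of `[CH:6]#[N+:1][O-:5].C[C:4](C)=[CH2:3]>>C[C:4]1(C)[CH:6]=[N:1][O:5][CH2:3]1`? On one side stands `[CH:6]#[N+:1][O-:5]`, a chain of three heavy atoms. C6 carries a single hydrogen and is joined to N1 by a triple bond. N1 bears a formal positive charge and is joined by a single bond to O5, which bears a formal negative charge. On the other side stands `[CH2:3]=[C:4](C)C`, whose double bond links C3 to C4. C3 is a methylene end with two hydrogens, and C4 carries two methyl groups.

Which bonds must change on the way to the product? The product is `C[C:4]1(C)[CH:6]=[N:1][O:5][CH2:3]1`, and its ring has five atoms: C4, C6, N1, O5 and C3, in that order around the ring. Two bonds form, C6-C4 and O5-C3. C4-C3 drops to a single bond, and C6-N1 drops to a double bond.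

Where do the groups stand in the product? C4 now has four carbon neighbours: its two methyl groups, C3 and C6. C3 keeps its two hydrogens and lies between C4 and O5. C6 keeps its hydrogen and lies between C4 and N1. The product as drawn bears no formal charges.

What do the reacting atoms form on the way there? At the transition state, C6, N1, O5, C3 and C4 form a ring of five atoms.

How high is this saddle point?

Energies are electronic, at B3LYP-D3(BJ)/def2-SVP; the barrier is counted from the complex of the two partners; each number in a solvent rests on single points at the gas-phase geometries and is set against the gas phase; 0.5 kcal/mol or less counts as about the same. The calculation finds a barrier of 16.8 kcal/mol in the gas phase for this step. Acetonitrile raises the barrier by 1.3 kcal/mol in the conductor-like model and raises it by 1.1 kcal/mol in SMD. Toluene raises the barrier by 0.7 kcal/mol in the conductor-like model and raises it by 0.6 kcal/mol in SMD. Acetonitrile leaves the barrier 0.6 kcal/mol above where toluene leaves it, both in the conductor-like model.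

The charges are IAO charges. The labelled atoms are C6, N1 and O5 of `[CH:6]#[N+:1][O-:5]` and C3 and C4 of `[CH2:3]=[C:4](C)C`; at them C6-C4 and O5-C3 form, C4-C3 drops to a single bond and C6-N1 drops to a double bond. Signs aside, the labelled atoms bear 0.29 e less charge at the transition state than at the reactant end of the path. Take 100 steps computed alike whose labelled atoms bear over 0.10 e less charge, signs aside, at the transition state: acetonitrile in the conductor-like model lowers the barrier in 31 of them, leaves it about the same in 37 and raises it in 32; this step is among the 32 with the higher barrier; in SMD acetonitrile raises this step's barrier.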